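`Brc1ccc([S@+:8]([CH2-:3])[CH2:5][CH3:6])cc1>>Brc1ccc([S:8][CH3:3])cc1.[CH2:5]=[CH2:6]`

`F[C:1](F)(F)[S@+:8]([CH2-:3])[CH2:5][CH3:6]>>F[C:1](F)(F)[S:8][CH3:3].[CH2:5]=[CH2:6]`

The two reactions drawn here belong to one class: read from left to right, each is an alpha',beta elimination of a free sulfonium ylide over five centres, the ylide carbon taking the beta hydrogen, giving an alkene and a sulfide.

What stays the same in both reactions is the working end of the molecule. Each starting material is a sulfonium ylide: sulfur S8 carries a positive charge and holds three carbon groups. One is the ylide carbon C3, a methylene end with the negative charge. The second is an ethyl group, with C5 bonded to S8 and C6 at its other end, a methyl carbon carrying H6. The third is the group that differs. In both members the H6-C3 bond forms, the H6-C6 bond breaks and the C5-S8 bond breaks. C6-C5 rises to a double bond. The ethyl group leaves as ethene, and C3, now holding the former H6, is a methyl group on sulfur. In the 4-bromophenyl member the third group on S8 is a benzene ring with bromine para to the sulfur; in the trifluoromethyl member it is a carbon, C1, bearing three fluorines. That group sits directly on S8, an atom that loses a bond, and no bond of the group itself is drawn as forming or breaking. The sulfide product is methyl 4-bromophenyl sulfide in the 4-bromophenyl member and methyl trifluoromethyl sulfide in the trifluoromethyl member.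

Each structure is the one optimised at B3LYP-D3(BJ)/def2-SVP, whatever the level of its energy; both members' barriers are counted from the reactant at its lowest located minimum; electronic energy and the gas phase apply to every barrier here; a gap is called only where it is larger than 1.0 kcal/mol. At B3LYP-D3(BJ)/def2-SVP, the 4-bromophenyl member has a barrier of 12.0 kcal/mol and the trifluoromethyl member one of 13.3 kcal/mol, a gap of 1.3 kcal/mol with the 4-bromophenyl member as the lower. At ωB97M-V/def2-TZVP the calculation gives 20.5 kcal/mol for the 4-bromophenyl member and 21.9 kcal/mol for the trifluoromethyl member: the two lie 1.4 kcal/mol apart, and the 4-bromophenyl member has the lower barrier. With the change of level the 4-bromophenyl member's barrier moves by +8.5 kcal/mol and the trifluoromethyl member's by +8.6 kcal/mol; the gap, the trifluoromethyl member's barrier less the 4-bromophenyl member's, goes from +1.3 kcal/mol to +1.4 kcal/mol: a move of 0.1 kcal/mol. Taking the counted pairs of the class together, 51 pairs of 49 reactions, barriers move by 9.3 kcal/mol in the median, gaps by 0.5 kcal/mol, each taken without its sign; in eight of ten pairs the gap moves by 1.1 kcal/mol at most; taken over the 17 pairs whose gap is called at B3LYP-D3(BJ)/def2-SVP: the same order at ωB97M-V/def2-TZVP in 13, the other order in none, too close to call in 4; this pair is one of those counted. When a further pair of the class is taken up, the gap at B3LYP-D3(BJ)/def2-SVP stands for the gap at ωB97M-V/def2-TZVP, give or take 1.1 kcal/mol in eight cases of ten; the barriers themselves move at least twice as far: 9.3 kcal/mol in the median against 0.5 kcal/mol; none of these numbers says how accurate either level is. For this pair the gap's move is 0.1 kcal/mol: within the 1.1 kcal/mol that covers eight cases of ten; the order of the two holds, with the 4-bromophenyl member the lower at B3LYP-D3(BJ)/def2-SVP as at ωB97M-V/def2-TZVP.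

How often such an estimate holds was counted on some computed cases of the class; for further cases it may hold less often.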